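Let us put the step on the board, with its labels, and read it from left to right: `c1(c(C#CCn2c(c(cc3ccccc32)[CH:8]=[O:6])=O)cccc1)C.O=[C:4]([OH:5])[C@@H]1CCC[N:1]1/[CH:11]=[CH:7]\C>>c1cccc(C)c1C#CCn1c(=O)c([C@H:8]([C@H:7](/[CH:11]=[N+:1]2/[C@@H](CCC2)[C:4]([O-:5])=O)C)[OH:6])cc2c1cccc2`

What happens here is an addition of a proline enamine to an aldehyde.

On seeing these structures the forecaster reasoned that C7 of the enamine would attack the formyl carbon C8 while the acid on the proline ring delivered H5 to O6. It thought this transfer would spare the step a free alkoxide, which would be very costly in the gas phase. The forecaster argued that the iminium carboxylate on the right would have nothing to stabilize it in the gas phase. The forecaster judged that C8 would be reasonably electrophilic on its pyridone-type ring and that the enamine would be a strong donor through N1. The forecaster assumed that the reacting groups would be preorganized. The forecaster expected the activation by the proton to offset much of the cost of the charge separation, and it guessed a barrier from that balance. The forecaster reasoned that the developing alkoxide would be far more basic than the carboxylate. It concluded that protonation would make the carbon-carbon bond formation feasible. H5 should sit near the middle of the two oxygens, with both of its bonds stretched and H5 slightly nearer O6.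

Now we turn to the calculation. Both geometries and energies were taken from a neural network potential named OrbMol v2. Counting starts at the partners' complex, with gas-phase electronic energy.

How high does the step stand? The calculation yields a barrier of 13.4 kcal/mol. The blind forecast of 12.0 kcal/mol for the barrier lay 1.4 kcal/mol too low. The two sides of the drawn equation come with a reaction energy of -1.3 kcal/mol, between the minima at either end. A single arrangement and conformer of the partners was followed, and a lower one may exist.

Let us go through the structures atom by atom. The substrate carries a formyl group, C8 and O6, on its ring. The propanal proline enamine carries C7 and C11 next to N1, and an acid group with C4, O5 and H5. Two bonds form in the drawn step, C8-C7 and O6-H5, and one breaks, H5-O5. As drawn, C11-C7 drops to a single bond, N1-C11 becomes double and C8-O6 becomes a single bond. In the product N1 carries the positive charge and O5 the negative one.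

Between the two carbons we find a C8-C7 separation of 1.91 Å in the transition structure and a C8-C7 distance of 1.57 Å at the path's product end. Bond orders are of Wiberg's kind, from GFN2-xTB. For the new carbon-carbon contact and its carbonyl neighbour we read a C8-C7 bond order of 0.46 in the transition state and a C8-O6 bond order of 1.36. The enamine part of the drawing has a C11-C7 bond order of 1.32 and an N1-C11 bond order of 1.44. The acid group has an O5-C4 bond order of 1.27.

We come now to H5, which sits on O5 in the reactant and on O6 in the product. Around this atom we find an H5-O5 bond order of 0.58 in the transition state and an O6-H5 bond order of 0.25. The acid shows H5-O5 at 0.98 Å at the path's start and an H5-O5 distance of 1.08 Å in the transition state. The guess of 1.22 Å for H5-O5 proved 0.14 Å too long. On the side of O6 we find O6-H5 measuring 0.99 Å in the path's last minimum and an O6-H5 distance of 1.37 Å at the transition state. The guess of 1.20 Å for O6-H5 proved 0.17 Å too short. The potential approximates ωB97M-V/def2-TZVPD. The energy of the saddle point was lowered by three tenths of a kcal/mol, to match DFT on similar steps. Zero-point energy is left out of the electronic energies, while a hydrogen moves in this step.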